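`CC/[CH:5]=[CH:6]/[CH2:7][B:3](F)F`

Two fluorine atoms sit on B3, and B3 is bonded to the methylene carbon C7. Next to C7 stands C6, which carries one hydrogen and is joined by the double bond to C5; C5 carries one hydrogen and the ethyl group. The reaction as drawn is `CC/[CH:5]=[CH:6]/[CH2:7][B:3](F)F>>CC[C@@H:5]([CH:6]=[CH2:7])[B:3](F)F`.

B3-C5 forms and B3-C7 breaks. C7-C6 rises to a double bond, and C6-C5 drops to a single bond. On the right-hand side B3 stands on the carbon with the ethyl group, and C7 is the methylene end of a vinyl group. The step drawn here, read from left to right, is a 1,3-borotropic shift of an allylboron compound.

From these structures the forecaster pictured boron bridging C5 and C7 in one cyclic array. The forecaster reasoned that the making and the breaking of the bonds were coupled through that array, so the two bonds should change together within a single stage. The forecaster expected the branched product to lie above the linear reactant in electronic energy, and it concluded that the transition state should sit towards the product side and be late. The forecaster thought that the vacant orbital on boron would offer a low-energy route, and it argued that the bridged geometry and the fluorine atoms would raise the cost. It judged the barrier from that balance.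

The path can now be followed from the reactant end. In the calculation, the level is B3LYP-D3(BJ)/def2-SVP in the gas phase, the energies are given in electronic energy and a barrier is counted from the minimum at the reactant end of the path, unless something else is named; the bond orders are of Wiberg's kind, in the IAO basis.

The atoms to look at on the climb are B3, C5 and C7. 24% of the way along the stretch of the path in which the bonds change, the electronic energy at B3LYP-D3(BJ)/def2-SVP in the gas phase lies 16.3 kcal/mol above the minimum at the reactant end of the path; B3-C5 measures 2.36 Å (bond order 0.14), B3-C7 measures 1.58 Å (0.92).

Where does the transition state lie? The transition state comes at 60% of the stretch of the path in which the bonds change.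

What do B3-C5 and B3-C7 measure there? 60% of the way along the stretch of the path in which the bonds change, the electronic energy at B3LYP-D3(BJ)/def2-SVP in the gas phase lies 31.9 kcal/mol above the minimum at the reactant end of the path; B3-C5 measures 1.80 Å (bond order 0.55), B3-C7 measures 1.85 Å (0.53). Regarding its character, the blind forecast that the transition state would be late does not hold: judged by how far the bond changes have come at the transition state, 52% on average (under 40% early, over 60% late), the transition state is central; the per cent of the stretch says where it lies on the way, which is another measure.

Do the two bonds change together or one after the other? B3-C5 is half changed at 56% of the stretch of the path in which the bonds change; B3-C7 is half changed at 62% of that stretch. The blind forecast that the two bonds would change together along the path meets numbers that point both ways: the nearly equal bond orders at the transition state lean in its favour, while the half-change points put B3-C5 slightly ahead of B3-C7, though the lead is not wide enough on every measure for a firm call. As for the shape of the path, the forecast that the path would run in one stage holds: the path has a single stage.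

How high is the climb? The calculation arrives at a barrier that comes to 31.4 kcal/mol in electronic energy above the minimum at the reactant end of the path at ωB97M-V/def2-TZVP//B3LYP-D3(BJ)/def2-SVP in the gas phase. Beside it stands a barrier that comes to 31.9 kcal/mol in electronic energy above the minimum at the reactant end of the path at B3LYP-D3(BJ)/def2-SVP in the gas phase. The blind forecast of 20.0 kcal/mol for the barrier in electronic energy above the minimum at the reactant end of the path at B3LYP-D3(BJ)/def2-SVP in the gas phase was 11.9 kcal/mol too low.

Beyond the transition state, B3-C5 and B3-C7 are again the bonds to look at. 100% of the way along the stretch of the path in which the bonds change, the electronic energy at B3LYP-D3(BJ)/def2-SVP in the gas phase lies 13.0 kcal/mol above the minimum at the reactant end of the path; B3-C5 measures 1.57 Å (bond order 0.92), B3-C7 measures 2.49 Å (0.10). From the point at 100% of that stretch the energy has 10.1 kcal/mol yet to fall to the minimum at the product end of the path. The step has a reaction energy that comes to 2.9 kcal/mol in electronic energy between the minima at the two ends of the path at B3LYP-D3(BJ)/def2-SVP in the gas phase.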